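Let us start with what both paths have on the board: the same two molecules, `[N-:2]=[N+:8]=[O:1]` and `c1cncc([C:6]#[CH:7])c1`. The three-atom chain runs N2, N8, O1, with a formal plus charge on N8 and a formal minus charge on N2. Its two ends, N2 and O1, are the atoms that reach out to the alkyne. The two alkyne carbons are distinct: C6 carries the pyridine ring and C7 carries a hydrogen. Each path joins both ends of the chain to both carbons, and each closes a ring of five atoms from N2, N8, O1, C6 and C7. N8 stays between N2 and O1, C6 stays bonded to C7, and the pyridine ring comes along untouched.

The fork lies in which end of the chain finds which carbon. On the substituted carbon at nitrogen path, drawn as `[N-:2]=[N+:8]=[O:1].c1cncc([C:6]#[CH:7])c1>>c1cncc(-[c:6]2[n:2][n:8][o:1][cH:7]2)c1`, O1-C7 forms and N2-C6 forms. We arrive at `c1cncc(-[c:6]2[cH:7][o:1][n:8][n:2]2)c1`, and walking round its ring from C6 we meet N2, N8, O1 and C7. On the substituted carbon at oxygen path, drawn as `[N-:2]=[N+:8]=[O:1].c1cncc([C:6]#[CH:7])c1>>c1cncc(-[c:6]2[o:1][n:8][n:2][cH:7]2)c1`, O1-C6 forms and N2-C7 forms. We arrive at `c1cncc(-[c:6]2[cH:7][n:2][n:8][o:1]2)c1`, and the same walk from C6 now meets O1, N8, N2 and C7.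

One convention goes up on the board: bond orders are Wiberg bond orders in the IAO basis, at B3LYP-D3(BJ)/def2-SVP. On each path the computed order of O1-N8, of N8-N2 and of C6-C7 goes down from one end to the other. Now the open questions. How long are the new bonds at each transition state, and how far have they come? How high is each barrier? Do the two paths stand apart in energy?

Take the substituted carbon at nitrogen path. The optimised structure has O1-C7 at 2.10 Å and N2-C6 at 2.08 Å at the transition state of the substituted carbon at nitrogen path. O1-C7 stands at 25% of its change in bond order, and N2-C6 stands at 29% of its change in bond order.

Now the other pairing of ends and carbons. Here the optimised structure has O1-C6 at 2.21 Å and N2-C7 at 1.99 Å at the transition state of the substituted carbon at oxygen path. O1-C6 stands at 21% of its change in bond order, and N2-C7 stands at 32% of its change in bond order.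

We turn to energies, and the level is ωB97M-V/def2-TZVP//B3LYP-D3(BJ)/def2-SVP in the gas phase, the energies are given in electronic energy and a barrier is counted from the separated molecules, unless something else is named. The barrier in electronic energy above the separated molecules at ωB97M-V/def2-TZVP//B3LYP-D3(BJ)/def2-SVP in the gas phase on the substituted carbon at oxygen path, 28.9 kcal/mol, and that on the substituted carbon at nitrogen path, 29.6 kcal/mol, are about the same. Set against each other, the barrier in electronic energy above the separated molecules at ωB97M-V/def2-TZVP//B3LYP-D3(BJ)/def2-SVP in the gas phase of the substituted carbon at nitrogen path and that of the substituted carbon at oxygen path lie 0.7 kcal/mol apart, which counts as about the same. For our third question, the substituted carbon at oxygen path and the substituted carbon at nitrogen path lie too close to name a winner.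

What, then, can we say of the two transition states themselves? Where do they stand along their paths? The transition state is early in both paths. And how do the two new bonds compare on the path we took up at the start? At the transition state of the substituted carbon at nitrogen path, N2-C6 and O1-C7 are about equally far along.

How do the two products stand against the starting molecules? The reaction energy in electronic energy between the separate, relaxed molecules of the two sides at ωB97M-V/def2-TZVP//B3LYP-D3(BJ)/def2-SVP in the gas phase on the substituted carbon at oxygen path, -45.8 kcal/mol, and that on the substituted carbon at nitrogen path, -44.9 kcal/mol, are about the same.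

One further pair of barriers goes on the board. Here we have a 24.1 kcal/mol barrier in electronic energy above the separated molecules at B3LYP-D3(BJ)/def2-SVP in the gas phase on the substituted carbon at nitrogen path. Beside it stands a 23.1 kcal/mol barrier in electronic energy above the separated molecules at B3LYP-D3(BJ)/def2-SVP in the gas phase on the substituted carbon at oxygen path.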